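Exam question: how high is the barrier on each of the two ways in which the charged nitrogen chain `C/[N:2]=[N+:3](\C)[N-:7]C(=O)C(F)(F)F` can add to the alkyne `C[C:5]#[C:8]C(F)(F)F`, and what can be said of the two transition states?

Start with the drawn structures. In the chain, N2 carries a methyl group and is doubly bonded to N3. N3 carries the second methyl group and the formal positive charge. N7 carries the formal negative charge and the trifluoroacetyl group. In the alkyne, C5 carries a methyl group, C8 carries a trifluoromethyl group, and a triple bond joins the two carbons. The end atoms of the chain, N2 and N7, are the ones that meet the alkyne.

Two pairings are open. Path 2 joins N2 to C8 and N7 to C5, and its product is `C[C:5]1=[C:8](C(F)(F)F)[N:2](C)[N:3](C)[N:7]1C(=O)C(F)(F)F`. This places the methyl-bearing C5 beside the acylated N7. Path 1 joins N2 to C5 and N7 to C8, and its product is `C[C:5]1=[C:8](C(F)(F)F)[N:7](C(=O)C(F)(F)F)[N:3](C)[N:2]1C`. This places the trifluoromethyl-bearing C8 beside the acylated N7. With atom labels, path 2 is `C/[N:2]=[N+:3](\C)[N-:7]C(=O)C(F)(F)F.C[C:5]#[C:8]C(F)(F)F>>C[N:2]1[N:3](C)[N:7](C(=O)C(F)(F)F)[C:5](C)=[C:8]1C(F)(F)F` and path 1 is `C/[N:2]=[N+:3](\C)[N-:7]C(=O)C(F)(F)F.C[C:5]#[C:8]C(F)(F)F>>C[N:2]1[N:3](C)[N:7](C(=O)C(F)(F)F)[C:8](C(F)(F)F)=[C:5]1C`. On either path two new bonds form and close a five-membered ring of three nitrogens and two carbons. N2-N3 drops to a single bond, and the triple bond of the alkyne becomes the double bond of the ring.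

From the structures one would expect the filled orbital of the chain to meet the empty orbital of the alkyne. The forecaster reasoned that N7 would be the less nucleophilic end because its negative charge would spread into the carbonyl, and that N2 would be the nucleophilic end. The forecaster argued that the bigger lobe of the empty orbital would lie on C5. The matched pairing should then be N2 with C5 and N7 with C8 on path 1. Path 1 would also set the trifluoromethyl group beside the acylated N7, and the forecaster reasoned that this contact would carry a penalty. The forecaster judged that this penalty would only trim the electronic preference. The forecaster expected that path 1 would have the lower barrier by a margin trimmed in this way.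

Throughout, energies are given in electronic energy at ωB97M-V/def2-TZVP//B3LYP-D3(BJ)/def2-SVP in the gas phase, unless something else is named, and a barrier is counted from the separated molecules. The blind forecast that path 1 would have the lower barrier does not hold: the barrier in electronic energy above the separated molecules at ωB97M-V/def2-TZVP//B3LYP-D3(BJ)/def2-SVP in the gas phase on path 1, 13.0 kcal/mol, is higher than that on path 2, 9.0 kcal/mol. On the size of the gap, the blind forecast of 2.5 kcal/mol for the gap by which path 1 would lie below the other, both barriers taken in electronic energy above the separated molecules at ωB97M-V/def2-TZVP//B3LYP-D3(BJ)/def2-SVP in the gas phase, came out 6.5 kcal/mol too large.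

Next come the transition states, where the reacting atoms form a ring of five atoms on each path. Bond orders are Wiberg bond orders in the IAO basis, at B3LYP-D3(BJ)/def2-SVP. The optimised structure has N2-C8 at 2.13 Å and N7-C5 at 2.19 Å at the transition state of path 2. By bond order, N2-C8 stands at 31% of its change in bond order, and N7-C5 stands at 29% of its change in bond order. At the transition state of path 2, N2-C8 and N7-C5 are about equally far along. Turning to path 1, the computed structure has N2-C5 at 2.19 Å and N7-C8 at 2.12 Å at the transition state of path 1. In terms of bond order, N2-C5 stands at 30% of its change in bond order, and N7-C8 stands at 32% of its change in bond order. The transition state is early in both paths.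

For the fork as a whole, path 2 is favoured over path 1, of the paths computed, and the barrier in electronic energy above the separated molecules at ωB97M-V/def2-TZVP//B3LYP-D3(BJ)/def2-SVP in the gas phase of path 1 lies 4.0 kcal/mol above that of path 2. Beside these stands a second pair of barriers: the barrier in electronic energy above the separated molecules at B3LYP-D3(BJ)/def2-SVP in the gas phase on path 1, 7.0 kcal/mol, is higher than that on path 2, 2.1 kcal/mol. For the two products, the reaction energy in electronic energy between the separate, relaxed molecules of the two sides at ωB97M-V/def2-TZVP//B3LYP-D3(BJ)/def2-SVP in the gas phase on path 2, -58.4 kcal/mol, is higher than that on path 1, -62.0 kcal/mol.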